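`[CH2:2]=[N+:5]=[N-:9].C[C:8]#[C:3]c1ccc(C#N)cc1`

The ring of the reacting atoms at the saddle point has five members, C2, N5, N9, C3 and C8, and the step they belong to is drawn as `[CH2:2]=[N+:5]=[N-:9].C[C:8]#[C:3]c1ccc(C#N)cc1>>C[C:8]1=[C:3](c2ccc(C#N)cc2)[N:9]=[N:5][CH2:2]1`.

The step drawn here, read from left to right, is a 1,3-dipolar cycloaddition of a diazo compound to an alkyne.

Reading the partners off the drawing: on the left, C2 is the methylene end of the diazo unit, N5 is the central nitrogen with the formal plus charge, and N9 is the terminal nitrogen with the formal minus charge. In the alkyne, C8 carries the methyl group and C3 carries the aryl ring with the cyano group on it. Two bonds form, C2-C8 and N9-C3, and they close the ring of the product, a five-membered ring with no formal charges. C2-N5 drops to a single bond, and C8-C3 is drawn triple on the left and double on the right.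

The saddle point and the minima on both sides were optimised at B3LYP-D3(BJ)/def2-SVP, and every other level here is a single point on those geometries. What does each other level do to the barrier of this saddle point? How high is the barrier at each level? And what does the reaction energy come to at each of them?

Here the level is B3LYP-D3(BJ)/def2-SVP in the gas phase, energies are told in electronic energy and a barrier is measured from the complex of the two partners, save where something else is named.

Shifts go down first, each one counted from the geometry's own level. Same functional, other basis set: in electronic energy in the gas phase, the change from B3LYP-D3(BJ)/def2-SVP to B3LYP-D3(BJ)/def2-TZVP//B3LYP-D3(BJ)/def2-SVP moves the barrier, counted from the complex of the two partners, by 0.8 kcal/mol: the two values count as about the same. Next, a level with another functional and another basis set: in electronic energy in the gas phase, the change from B3LYP-D3(BJ)/def2-SVP to M06-2X/6-31G(d)//B3LYP-D3(BJ)/def2-SVP raises the barrier, counted from the complex of the two partners, by 1.5 kcal/mol. Then a third functional with another basis set: in electronic energy in the gas phase, the change from B3LYP-D3(BJ)/def2-SVP to ωB97M-V/def2-TZVP//B3LYP-D3(BJ)/def2-SVP raises the barrier, counted from the complex of the two partners, by 2.5 kcal/mol. A fourth functional on that same basis set closes the round: in electronic energy in the gas phase, the change from B3LYP-D3(BJ)/def2-SVP to ωB97X-D/def2-TZVP//B3LYP-D3(BJ)/def2-SVP raises the barrier, counted from the complex of the two partners, by 3.9 kcal/mol.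

Now the barriers themselves, in that order, with the geometry's own level at the head: with the saddle point and the minima on both sides kept as optimised at B3LYP-D3(BJ)/def2-SVP, the barrier in electronic energy above the complex of the two partners in the gas phase comes to 19.1 kcal/mol at B3LYP-D3(BJ)/def2-SVP, 19.9 kcal/mol at B3LYP-D3(BJ)/def2-TZVP, 20.6 kcal/mol at M06-2X/6-31G(d), 21.6 kcal/mol at ωB97M-V/def2-TZVP and 23.0 kcal/mol at ωB97X-D/def2-TZVP.

The energy of the whole step gets its own note, in the same order of levels. The geometry's own level has a reaction energy that comes to -47.7 kcal/mol in electronic energy between the minima at the two ends of the path at B3LYP-D3(BJ)/def2-SVP in the gas phase. With the other basis set on that functional, the calculation has a reaction energy that comes to -43.4 kcal/mol in electronic energy between the minima at the two ends of the path at B3LYP-D3(BJ)/def2-TZVP//B3LYP-D3(BJ)/def2-SVP in the gas phase. Next comes a reaction energy that comes to -53.7 kcal/mol in electronic energy between the minima at the two ends of the path at M06-2X/6-31G(d)//B3LYP-D3(BJ)/def2-SVP in the gas phase. The third functional arrives at a reaction energy that comes to -51.3 kcal/mol in electronic energy between the minima at the two ends of the path at ωB97M-V/def2-TZVP//B3LYP-D3(BJ)/def2-SVP in the gas phase. The round ends with a reaction energy that comes to -50.1 kcal/mol in electronic energy between the minima at the two ends of the path at ωB97X-D/def2-TZVP//B3LYP-D3(BJ)/def2-SVP in the gas phase.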